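`C/[N:8]=[N+:5](\C)[N-:3]C(=O)C(F)(F)F.N#CC[CH:9]=[CH2:7]>>C[N:8]1[N:5](C)[N:3](C(=O)C(F)(F)F)[CH2:7][C@H:9]1CC#N`

`C/[N:8]=[N+:5](\C)[N-:3]C(=O)C(F)(F)F.C1CC1[CH:9]=[CH2:7]>>C[N:8]1[N:5](C)[N:3](C(=O)C(F)(F)F)[CH2:7][C@@H:9]1C1CC1`

Taken from left to right as drawn, each of the two reactions is a 1,3-dipolar cycloaddition of an azimine to an alkene.

One group separates the two drawings: the cyanomethyl member bears a cyanomethyl group on C9, and the cyclopropyl member bears a cyclopropyl group on that atom. The left-hand side of each reaction holds two separate molecules. One is the azimine, the same in both: an open chain of three nitrogens, N8, N5 and N3, in which N8 and N5 each bear a methyl group and N3 bears a trifluoroacetyl group, with a formal positive charge on N5 and a formal negative charge on N3. The other is a terminal alkene, with C7 as its methylene end and C9 as the carbon that bears the varied group. The right-hand side holds one molecule, built on a five-membered ring of the atoms N8, N5, N3, C7 and C9, and it carries no formal charges. Two bonds are new there: N8-C9 forms and N3-C7 forms. Two double bonds of the left-hand side are gone: N8-N5 drops to a single bond and C9-C7 drops to a single bond. The varied group stands directly on C9, an atom whose bonds change, on both sides: on an alkene carbon at the left, on a ring carbon bonded to N8 and C7 at the right. It is attached through its methylene carbon in the cyanomethyl member and through a ring carbon in the cyclopropyl member.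

The four numbers rest on the structures optimised at B3LYP-D3(BJ)/def2-SVP; right-hand side less left-hand side, taken between the separate, relaxed molecules of the two sides: that is either member's reaction energy; gas phase and electronic energy are common to the four reaction energies; lower means further towards the negative; at 1.0 kcal/mol or less apart, two reaction energies are too close to call. For the reaction energy at M06-2X/def2-TZVP the calculation returns -45.3 kcal/mol for the cyanomethyl member and -42.4 kcal/mol for the cyclopropyl member: the cyanomethyl member is lower in reaction energy by 2.9 kcal/mol. At ωB97M-V/def2-TZVP the reaction energy of the cyanomethyl member is -47.1 kcal/mol and that of the cyclopropyl member -44.4 kcal/mol, so that the cyanomethyl member lies 2.7 kcal/mol lower. The difference, the cyclopropyl member's reaction energy less the cyanomethyl member's, is what a formal exchange would cost or give: the cyclopropyl member's reaction forwards together with the cyanomethyl member's backwards. On going from M06-2X/def2-TZVP to ωB97M-V/def2-TZVP the reaction energy of the cyanomethyl member shifts by -1.8 kcal/mol, the one of the cyclopropyl member by -2.0 kcal/mol; with its sign, the difference is +2.9 kcal/mol before and +2.7 kcal/mol after the change, 0.2 kcal/mol apart. In this class, where 300 pairs of 222 reactions are counted, 0.4 kcal/mol is the median size of a difference's change, 2.0 kcal/mol that of a reaction energy's shift; in eight pairs out of ten the change is 0.7 kcal/mol or less; 226 pairs can be ranked at M06-2X/def2-TZVP, and at ωB97M-V/def2-TZVP the ranking is unchanged in 219, reversed in none and lost, as too close, in 7; this pair was itself counted for the class. For one more pair from the class, take the difference at ωB97M-V/def2-TZVP to be its value at M06-2X/def2-TZVP: within 0.7 kcal/mol of that value eight times out of ten; of the 226 ranked pairs the ranking survives in 219; single reaction energies are shifted at least twice as much, 2.0 kcal/mol against 0.4 kcal/mol in the median; whether either level is right in itself, these counts do not say. For this pair the rule is off by 0.2 kcal/mol, a miss within the 0.7 kcal/mol that covers eight pairs in ten; at M06-2X/def2-TZVP as at ωB97M-V/def2-TZVP, the lower reaction energy belongs to the cyanomethyl member.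

How often such an estimate holds was counted on some computed cases of the class; for further cases it may hold less often.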